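Start from the frontier orbitals, and name the two molecules for that: partner A is `C[C:5]#[N+:7][S-:8]`, which bears C5, N7 and S8, and partner B is `[O:1]=[CH:2]c1cccc(OC(F)(F)F)c1`, which bears O1 and C2. Partner A comes with the HOMO of partner A at -5.7 eV at B3LYP-D3(BJ)/def2-SVP and the LUMO of partner A at -0.2 eV at B3LYP-D3(BJ)/def2-SVP. Partner B comes with the HOMO of partner B at -7.4 eV at B3LYP-D3(BJ)/def2-SVP and the LUMO of partner B at -2.2 eV at B3LYP-D3(BJ)/def2-SVP. Which filled orbital lies nearer to the other partner's empty one? The gap from the HOMO of partner B to the LUMO of partner A at B3LYP-D3(BJ)/def2-SVP, 7.2 eV, is larger than the gap from the HOMO of partner A to the LUMO of partner B at B3LYP-D3(BJ)/def2-SVP, 3.5 eV. Keep that in mind for the charge question further down.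

Now the drawn step: `C[C:5]#[N+:7][S-:8].FC(F)(F)Oc1cccc([CH:2]=[O:1])c1>>C[C:5]1=[N:7][S:8][C@H:2](c2cccc(OC(F)(F)F)c2)[O:1]1`. The step drawn here, read from left to right, is a 1,3-dipolar cycloaddition of a nitrile sulfide to a carbonyl group.

Reading the structures: on the left, C5 carries a methyl group and is triple-bonded to N7, N7 has the formal plus charge, and S8 sits on N7 with the formal minus charge. C2 is an aldehyde carbon, double-bonded to O1, with one hydrogen and an aryl ring that has a trifluoromethoxy group in the meta position. Two bonds have to form, C5-O1 and S8-C2. The product is a five-membered ring. O1-C2 drops to a single bond, and C5-N7 is drawn triple on the left and double on the right. C2 keeps its hydrogen and its aryl ring.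

Open questions: do the bonds change in one go or in stages, where between the two ends does the saddle point lie, which partner gives up charge, how high is the climb, and where does the step end?

Along the path the bonds change in one stage. The optimised transition state has 1.92 Å for C5-O1 and 2.54 Å for S8-C2 at the transition state. At the product end the calculation has a C5-O1 distance of 1.38 Å at the product end of the path and an S8-C2 distance of 1.89 Å.

A note on conventions for the next stretch: the charges are IAO charges and the bond orders are of Wiberg's kind, in the IAO basis, at B3LYP-D3(BJ)/def2-SVP. How far has each forming bond come? The bond order of C5-O1 at the transition state, 0.34, and that of S8-C2, 0.37, are about the same. In terms of progress, C5-O1 has made 33% of its change in bond order at the transition state, and S8-C2 has made 39% of its change in bond order. The two old multiple bonds carry a bond order of 2.21 for C5-N7 and a bond order of 1.48 for O1-C2. Where does that leave the saddle point? On average the two forming bonds stand at 36% of their change in bond order, and the saddle point is early.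

Back to the orbitals: which way does the charge go? Partner A has given up 0.16 e of charge at the transition state, and partner B has taken up 0.16 e of charge at the transition state.

Now the energies: energies are given in electronic energy at ωB97M-V/def2-TZVP//B3LYP-D3(BJ)/def2-SVP in the gas phase, unless something else is named, and a barrier is counted from the complex of the two partners. How high is the climb? It comes out as a 12.3 kcal/mol barrier in electronic energy above the complex of the two partners at ωB97M-V/def2-TZVP//B3LYP-D3(BJ)/def2-SVP in the gas phase. And where does the step end? The calculation closes it with a reaction energy in electronic energy between the minima at the two ends of the path at ωB97M-V/def2-TZVP//B3LYP-D3(BJ)/def2-SVP in the gas phase that comes to -28.3 kcal/mol.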